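`Br[C:9]([CH:7]=[CH2:8])=[CH2:4].c1cc(C[CH:5]=[O:3])co1`

A student asks: one saddle point, several numbers, so which of them is the barrier of this step?

Look at the groups on the reacting atoms. In one molecule a bromine sits on C9, and C9 also carries the methylene end C4 and the vinyl carbon C7, which ends in C8. In the other, C5 is an aldehyde carbon doubly bonded to O3, and next to C5 sits a methylene group linked to a furan ring. The step as drawn is `Br[C:9]([CH:7]=[CH2:8])=[CH2:4].c1cc(C[CH:5]=[O:3])co1>>Br[C:9]1=[CH:7][CH2:8][O:3][C@H:5](Cc2ccoc2)[CH2:4]1`. The step drawn here, read from left to right, is a hetero-Diels-Alder reaction of a diene with a heterodienophile. C4-C5 forms and C8-O3 forms. C5-O3, C4-C9 and C7-C8 each drop to a single bond, and C9-C7 rises to a double bond. At the transition state the reacting atoms form a ring of six atoms, and the shape is exo.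

So how high is the climb, in which kind of energy, and counted from where? Fix the convention: unless the sentence names something else, read every energy as electronic energy at ωB97M-V/def2-TZVP on geometries from B3LYP-D3(BJ)/def2-SVP in the gas phase and every barrier as measured from the separated molecules. The saddle point then carries a 24.0 kcal/mol barrier in electronic energy above the separated molecules at ωB97M-V/def2-TZVP//B3LYP-D3(BJ)/def2-SVP in the gas phase.

Now bring in the vibrations. With zero-point energy the calculation has a 26.1 kcal/mol barrier in electronic energy with zero-point energy above the separated molecules at ωB97M-V/def2-TZVP//B3LYP-D3(BJ)/def2-SVP in the gas phase. Enthalpy gives a 25.3 kcal/mol barrier in enthalpy above the separated molecules at ωB97M-V/def2-TZVP//B3LYP-D3(BJ)/def2-SVP in the gas phase. Free energy brings a 39.4 kcal/mol barrier in free energy (harmonic, 1 atm) above the separated molecules at ωB97M-V/def2-TZVP//B3LYP-D3(BJ)/def2-SVP in the gas phase.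

The treatment of low modes after Grimme gives each vibration an entropy between that of a harmonic oscillator and that of a free rotor, the softer the vibration the closer to the rotor, while zero-point energy and enthalpy stay harmonic. With that treatment the saddle point carries a 40.4 kcal/mol barrier in free energy (low modes after Grimme, 1 atm) above the separated molecules at ωB97M-V/def2-TZVP//B3LYP-D3(BJ)/def2-SVP in the gas phase.

The standard state comes next. Changing it gives a 37.5 kcal/mol barrier in free energy (harmonic, 1 M) above the separated molecules at ωB97M-V/def2-TZVP//B3LYP-D3(BJ)/def2-SVP in the gas phase. With the low modes after Grimme, the same change gives a 38.5 kcal/mol barrier in free energy (low modes after Grimme, 1 M) above the separated molecules at ωB97M-V/def2-TZVP//B3LYP-D3(BJ)/def2-SVP in the gas phase.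

All of these count from the separated molecules. The two partners also form a complex, and that minimum is a starting point of its own. From there the calculation has a 27.3 kcal/mol barrier in electronic energy above the complex of the two partners at ωB97M-V/def2-TZVP//B3LYP-D3(BJ)/def2-SVP in the gas phase. The same saddle point, with the low modes after Grimme, carries a 31.1 kcal/mol barrier in free energy (low modes after Grimme, 1 atm) above the complex of the two partners at ωB97M-V/def2-TZVP//B3LYP-D3(BJ)/def2-SVP in the gas phase.

How far apart do the two zeros lie? Counted from the complex of the two partners the barrier in electronic energy at B3LYP-D3(BJ)/def2-SVP in the gas phase is 4.6 kcal/mol higher than counted from the separated molecules. The depth of the complex is no sharp number here: in a double-zeta basis close partners borrow each other's basis functions, and that lowers both the complex and the transition state by a few kcal/mol against the separated molecules.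

Where does the step lead? The path ends in `BrC1=CCO[C@H](Cc2ccoc2)C1`. The step shows a -26.0 kcal/mol reaction energy in electronic energy between the minima at the two ends of the path at ωB97M-V/def2-TZVP//B3LYP-D3(BJ)/def2-SVP in the gas phase. It also has a -24.3 kcal/mol reaction energy in electronic energy between the minima at the two ends of the path at B3LYP-D3(BJ)/def2-SVP in the gas phase.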